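`CC(=O)[c:13]1[cH:3][cH:1][cH:11][c:6]([O:7][CH2:12][CH:5]=[CH2:8])[cH:4]1`

Note to self, on the aryl allyl ether step.

Groups. C6 of the benzene ring carries the ether oxygen O7, and O7 carries the allyl group through its methylene carbon C12, which continues to C5 and then to the terminal alkene carbon C8. C6 has two ring neighbours. C4 stands between C6 and C13, and C13 carries the acetyl group. C11 is the other neighbour: it bears a hydrogen and stands para to C13, with C1 and C3 completing the ring.

Written out, the step is `CC(=O)[c:13]1[cH:3][cH:1][cH:11][c:6]([O:7][CH2:12][CH:5]=[CH2:8])[cH:4]1>>CC(=O)[C:13]1=[CH:4][C:6](=[O:7])[C@H:11]([CH2:8][CH:5]=[CH2:12])[CH:1]=[CH:3]1`.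

Read across the arrow. The allyl group has left O7 and now hangs on C11, attached through C8 and not through C12, so its two ends have swapped roles. C12 is now the alkene terminus, and C5 is still the middle carbon. So C11-C8 forms and O7-C12 breaks. C6-O7 rises to a double bond, which gives a ring ketone. C12-C5 rises to a double bond, and C5-C8 drops to a single bond.

The benzene ring is gone as well. C11-C6, C11-C1, C3-C13 and C6-C4 each drop to a single bond, while C1-C3 and C13-C4 rise to double bonds. The product is a cyclohexadienone whose carbon ring is still six-membered, and C11 is now a stereocentre holding a hydrogen and the allyl chain.

At the saddle point, C11, C6, O7, C12, C5 and C8 form a six-membered ring, and its shape is a chair. C11-C1, C1-C3, C3-C13, C6-C4 and C13-C4 lie outside that ring, yet they belong to the same step.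

How high is that saddle point?

No structure was relaxed in a solvent: each number there rests on single points at the gas-phase geometries and is set against the gas phase; energies are electronic, at B3LYP-D3(BJ)/def2-SVP, the barrier counted from the minimum at the reactant end of the path; 0.5 kcal/mol or less counts as about the same. The calculation finds a barrier of 34.5 kcal/mol in the gas phase for this saddle point. The conductor-like model lowers the barrier by 1.5 kcal/mol in acetonitrile and lowers it by 0.8 kcal/mol in toluene. SMD lowers the barrier by 1.1 kcal/mol in acetonitrile and lowers it by 0.6 kcal/mol in toluene. For each solvent the two continuum models, the conductor-like one and SMD, give barriers within 0.5 kcal/mol of each other. In the product as drawn, the acetyl group still stands on C13, which is now joined to C4 by a double bond. Charges are IAO charges. The labelled atoms are the ring carbons C13, C3, C1, C11, C6 and C4, the ether oxygen O7 and the allyl carbons C12, C5 and C8, and at them C11-C8 forms, O7-C12 breaks, and C6-O7, C12-C5, C5-C8, C11-C6, C11-C1, C3-C13, C6-C4, C1-C3 and C13-C4 change their order. At the transition state the labelled atoms bear 0.21 e more charge, signs aside, than at the reactant end of the path. In every 100 steps computed alike whose labelled atoms bear over 0.10 e more charge, signs aside, at the transition state, acetonitrile in the conductor-like model lowers the barrier in 73, raises it in 7 and leaves it about the same in 20: this step belongs to the 73 with the lower barrier; in SMD acetonitrile lowers this step's barrier.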